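Trace the step `FC(F)(F)c1cccc([C:3]2([C:1](=[O:5])[N-:7][Br:9])CC2)c1>>FC(F)(F)c1cccc([C:3]2([N:7]=[C:1]=[O:5])CC2)c1.[Br-:9]` from its drawn structures to the saddle point, the barrier and the end of the path.

The bonds to be made and broken are these: C3-N7 forms, C3-C1 breaks and N7-Br9 breaks. C1-N7 rises to a double bond, as the drawn product shows. As drawn, from left to right, this step is a Hofmann rearrangement of an N-haloamide anion to an isocyanate and a halide ion.

Next, the groups on the reacting atoms. C3 belongs to the cyclopropane ring of the reactant, and it carries C1 and an aryl ring with a trifluoromethyl group meta to C3. C1 is double-bonded to O5 and single-bonded to N7. N7 bears Br9 and the formal negative charge. C3 therefore has to move from C1 to the neighbouring atom N7, and Br9 leaves as the bromide ion. At the end, C1 is bonded to N7 and O5 alone.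

Three questions are open. Does the bromine leave in a stage of its own, or does C3 shift in the same stage? How far has each bond come at the saddle point? Where does the negative charge go?

The path has a single stage. The bonds to be broken start with C3-C1 at 1.54 Å at the reactant end of the path and N7-Br9 at 1.96 Å. The saddle point shows lengths of 2.03 Å for C3-N7 and 1.69 Å for C3-C1 and 2.57 Å for N7-Br9 at the transition state. The new bond ends with C3-N7 at 1.42 Å at the product end of the path.

To measure progress, note that charges are IAO charges and bond orders are Wiberg bond orders in the IAO basis, at B3LYP-D3(BJ)/ma-def2-SVP (with p functions on hydrogen). C3-N7 stands at 27% of its change in bond order at the transition state, C3-C1 stands at 35% of its change in bond order, and N7-Br9 stands at 65% of its change in bond order. As for the sequence, along the path N7-Br9 changes before C3-N7. Across all three, the three forming and breaking bonds have made 42% of their change in bond order on average at the transition state, and the saddle point is central. The bond order of C3-C1 at the transition state, 0.58, is larger than that of N7-Br9, 0.32. The saddle point also has C1-N7 with a bond order of 1.71 at the transition state and O5-C1 with a bond order of 1.59.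

Now the charges on N7 and Br9. The path starts with a charge of -0.10 e on Br9 at the reactant end of the path and a charge of -0.57 e on N7. Then comes a charge of -0.71 e on Br9 at the transition state beside a charge of -0.35 e on N7.

How high is the saddle point, and where does the step end? For the energies, the level is ωB97M-V/def2-TZVP//B3LYP-D3(BJ)/ma-def2-SVP (with p functions on hydrogen) in a conductor-like polarizable continuum model of water, the energies are given in electronic energy and a barrier is counted from the minimum at the reactant end of the path, unless something else is named; the geometries were optimised in that medium too. The climb comes out as an 18.4 kcal/mol barrier at ωB97M-V/def2-TZVP//B3LYP-D3(BJ)/ma-def2-SVP (with p functions on hydrogen) in a conductor-like polarizable continuum model of water, in electronic energy, above the minimum at the reactant end of the path. The step closes with a -39.0 kcal/mol reaction energy at ωB97M-V/def2-TZVP//B3LYP-D3(BJ)/ma-def2-SVP (with p functions on hydrogen) in a conductor-like polarizable continuum model of water, in electronic energy, between the minima at the two ends of the path.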